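I start with the drawing: `CC[C:3]#[N+:8][CH2-:7].C[C:9](C)=[CH:2]CC#N>>CC[C:3]1=[N:8][CH2:7][C:9](C)(C)[C@H:2]1CC#N`. On the left, C3 carries an ethyl group and is triply bonded to N8, which has a formal positive charge. N8 is joined to C7, a methylene end with a formal negative charge. So C3, N8 and C7 make one chain of three atoms. In the alkene, C9 carries two methyl groups, and C2 carries one hydrogen and a methylene with a cyano group on it.

Now I read across the arrow. Two new bonds appear: C3-C2 forms and C7-C9 forms. C2-C9 drops to a single bond, and C3-N8 drops to a double bond. The product is a five-membered ring with one nitrogen in it. The ethyl group stays on C3, the two methyl groups stay on C9, and the cyano-bearing chain stays on C2.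

As drawn, from left to right, this step is a 1,3-dipolar cycloaddition of a nitrile ylide to an alkene.

Next I pin down the structures behind the energies. The saddle point and the minima on both sides were optimised at B3LYP-D3(BJ)/def2-SVP in the gas phase. Every other level here is a single point on those structures. Three questions are open. What does each change of level do to the barrier? How high is the saddle point at each level? And what does each level make of the reaction energy?

Before any energy, I fix my terms: unless something else is named, barriers are counted from the separated molecules and given in electronic energy, in the gas phase, at B3LYP-D3(BJ)/def2-SVP.

I take the shifts now, one level at a time. In electronic energy in the gas phase, the change from B3LYP-D3(BJ)/def2-SVP to B3LYP/6-31G(d)//B3LYP-D3(BJ)/def2-SVP raises the barrier, counted from the separated molecules, by 9.9 kcal/mol. The remaining level shares its basis set with the level of the geometry. In electronic energy in the gas phase, the change from B3LYP-D3(BJ)/def2-SVP to ωB97X-D/def2-SVP//B3LYP-D3(BJ)/def2-SVP raises the barrier, counted from the separated molecules, by 2.7 kcal/mol.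

Now the barriers themselves, in that same order of levels. With the saddle point and the minima on both sides kept as optimised at B3LYP-D3(BJ)/def2-SVP, the barrier in electronic energy above the separated molecules in the gas phase comes to 3.2 kcal/mol at B3LYP-D3(BJ)/def2-SVP, 13.1 kcal/mol at B3LYP/6-31G(d) and 5.9 kcal/mol at ωB97X-D/def2-SVP.

The third question remains, and I answer it for the whole step, from two molecules to one ring. The calculation puts the step at a reaction energy of -70.4 kcal/mol at B3LYP-D3(BJ)/def2-SVP in the gas phase, in electronic energy, between the separate, relaxed molecules of the two sides. Next I write down a reaction energy of -62.7 kcal/mol at B3LYP/6-31G(d)//B3LYP-D3(BJ)/def2-SVP in the gas phase, in electronic energy, between the separate, relaxed molecules of the two sides. Then comes a reaction energy of -80.2 kcal/mol at ωB97X-D/def2-SVP//B3LYP-D3(BJ)/def2-SVP in the gas phase, in electronic energy, between the separate, relaxed molecules of the two sides.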